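`c1c(Cl)ccc(-c2cs[c:6](c2C#N)[NH:1][C:2](=[O:7])[CH2:5][C:4]#N)c1`

The part that moves is C2-N1, the link between the carbonyl carbon and the nitrogen. Here is the molecule: `c1c(Cl)ccc(-c2cs[c:6](c2C#N)[NH:1][C:2](=[O:7])[CH2:5][C:4]#N)c1`. N1 carries H1 and sits on C6, a thiophene carbon beside the sulfur; the next ring carbon bears a cyano group, and further round the ring sits a chlorophenyl group. Across the axis, C2 holds O7 and C5, the methylene carbon that leads to the cyano carbon C4. The step is a rotation about the carbon-nitrogen bond of an N-aryl amide. Before the turn C6 stands on the side of O7, and after the turn H1 does. The coordinates and energies come from OrbMol v2 (a neural network potential).

The forecaster, given the kind of step, the drawing and a short note on the start and no number, reasoned that the partial double bond between C2 and N1 had to break at the saddle, once the nitrogen lone pair turned perpendicular to the carbonyl system. It took the start for the favoured secondary amide geometry, deepened by an attractive contact between the thiophene sulfur and O7 in the flat arrangement. Starting from a plain alkyl amide in the gas phase, it judged that the electron-poor thiophene with its ortho cyano group competed for the nitrogen donation, weakening the amide resonance in the ground state and taking the barrier down. The ring could still partly stabilise the lone pair at the saddle, it reasoned, which took the barrier down further. Pulling the other way, it thought, the cyanomethyl group made the carbonyl more electron-hungry and strengthened the donation, and the lost sulfur-oxygen contact added a little too. It settled on a net barrier somewhat below, or about equal to, what a plain anilide-to-alkyl amide comparison suggested. For the axis it pictured a stretch from the planar form to nearly a single bond between the carbonyl carbon and a somewhat pyramidal nitrogen.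

Now the calculation. Energies are gas-phase electronic energy, measured from the first minimum. The path takes a climb of 15.5 kcal/mol to the saddle point. The path began from a single starting conformer. The forecast of 15.5 kcal/mol for the barrier met the computed value. The end lies at 0.4 kcal/mol against the start, which counts as level. OrbMol v2 stands in for ωB97M-V with def2-TZVPD.

The rest of these notes is geometry. C2-N1 goes from 1.37 Å before the turn to 1.46 Å at the saddle and to 1.38 Å after the turn. On the axis at the transition state the forecaster offered 1.44 Å, which is 0.02 Å too short. The angle sum at N1 goes from 360° before the turn to about 340° at the saddle point and to 360° after the turn. The torsion angle O7-C2-N1-H1 is about 180° before the turn, 57° in the transition structure and about 5° after the turn. The dihedral angle O7-C2-N1-C6 goes from about -5° before the turn to -76° at the transition state and to about 180° after the turn. At the transition state C6 and H1 straddle the carbonyl plane and lean toward O7. C2-O7 is 1.20 Å before the turn, 1.19 Å at the transition state and 1.21 Å after the turn. Before the turn C2-C5 is 1.53 Å, at the transition state 1.52 Å, after the turn 1.53 Å.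

The side motions go in the notes too. At the transition state the torsion C4-C5-C2-O7 comes to -117°; it is about -175° before the turn and about -135° after the turn. A turn about C5-C2 comes with the motion. A turn about N1-C6 comes with the motion. Just one of the two ways over the top was calculated.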